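What the forecaster could see was the drawn reaction and the bonds that change, and it could see no number of the calculation. The reaction is `CS[C:5](=[S:1])[O:7][C:8](C)(C)[CH:4](C)C>>CS[C:5]([SH:1])=[O:7].C[C:8](C)=[C:4](C)C`. The step drawn here, read from left to right, is a Chugaev elimination. In the reactant `CS[C:5](=[S:1])[O:7][C:8](C)(C)[CH:4](C)C`, C5 is double-bonded to S1 and also carries a methylthio group and O7. O7 is joined to C8, which bears two methyl groups. C8 is joined to C4, which bears two further methyl groups and H4. In the drawn change H4-S1 forms, while H4-C4 and C8-O7 break. O7-C5 rises to a double bond, C5-S1 drops to a single bond, and C4-C8 rises to a double bond. The products are `CS[C:5](=[O:7])[SH:1]` and `C[C:8](C)=[C:4](C)C`. S1, H4, C4, C8, O7 and C5 form a ring of six atoms at the transition state.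

The forecaster reasoned that C8 would carry considerable positive charge as its bond to O7 stretched. That charge should let the carbon-oxygen cleavage run ahead of the hydrogen transfer. C8-O7 should therefore be stretched well on the way to cleavage at the transition state. H4 should still stand some way from S1 at that point. The forecaster argued that the alkene forming between C8 and C4 would be tetrasubstituted and well stabilized. It reasoned that this stabilization should lower the barrier. A hydrogen on tertiary C4 would also be somewhat weakened, and that should lower the barrier too. The forecaster assumed that a soft, polarizable sulfur would also keep the barrier down. The forecaster concluded with a figure for the barrier and a distance for each of those two bonds. The forecaster judged that the transition state would be central.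

Energies enter here, and the level is ωB97M-V/def2-TZVP//B3LYP-D3(BJ)/def2-SVP in the gas phase and the energies are given in electronic energy, unless something else is named; a barrier is counted from the minimum at the reactant end of the path. The calculation gives a barrier of 32.5 kcal/mol in electronic energy above the minimum at the reactant end of the path at ωB97M-V/def2-TZVP//B3LYP-D3(BJ)/def2-SVP in the gas phase. The blind forecast of 29.0 kcal/mol for the barrier in electronic energy above the minimum at the reactant end of the path at ωB97M-V/def2-TZVP//B3LYP-D3(BJ)/def2-SVP in the gas phase was 3.5 kcal/mol too low. The step as a whole comes with a reaction energy of 5.3 kcal/mol in electronic energy between the minima at the two ends of the path at ωB97M-V/def2-TZVP//B3LYP-D3(BJ)/def2-SVP in the gas phase.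

The geometry of the breaking carbon-oxygen bond comes next. The optimised structures have C8-O7 measuring 1.48 Å at the reactant end of the path and C8-O7 measuring 2.24 Å at the transition state. The forecast of 2.05 Å for C8-O7 was 0.19 Å too short. On the sulfur side the structures have H4-S1 measuring 1.37 Å at the product end of the path and H4-S1 measuring 1.91 Å at the transition state. The forecast of 1.75 Å for H4-S1 was 0.16 Å too short. Between H4 and its carbon the computed path has H4-C4 measuring 1.10 Å at the reactant end of the path and H4-C4 measuring 1.19 Å at the transition state.

Distances alone leave open how far each bond has come, and for that measure the bond orders are of Wiberg's kind, in the IAO basis and the charges are IAO charges, at B3LYP-D3(BJ)/def2-SVP. The bond order of C8-O7 at the transition state, 0.20, is smaller than that of H4-C4, 0.64. In the ring the calculation also has C4-C8 with a bond order of 1.22 at the transition state, O7-C5 with a bond order of 1.55 and C5-S1 with a bond order of 1.28. The charges place O7 with a charge of -0.32 e at the reactant end of the path and O7 with a charge of -0.47 e at the transition state. On the other heteroatom of the ring stand S1 with a charge of -0.20 e at the reactant end of the path and S1 with a charge of -0.26 e at the transition state. The path runs in one stage. As for the sequence, along the path C8-O7 changes before H4-C4, and along the path H4-C4 and H4-S1 change together. C8-O7 has made 77% of its change in bond order at the transition state, while H4-C4 has made 32% of its change in bond order. H4-S1 has made 26% of its change in bond order. The three forming and breaking bonds have made 45% of their change in bond order on average. Turning to the look of the transition state: the blind forecast that the transition state would be central holds: this is a central transition state.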